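Bonds to make and break in `C=CC[N+:8](=[CH2:5])[O-:6].NC(=O)[CH:2]=[CH2:3]>>C=CC[N:8]1[CH2:5][C@H:2](C(N)=O)[CH2:3][O:6]1`: C5-C2 and O6-C3 form, and nothing breaks outright. The step drawn here, read from left to right, is a 1,3-dipolar cycloaddition of a nitrone to an alkene.

On the left is the nitrone of formaldehyde, with an allyl group on nitrogen. N8 carries the formal positive charge and has three partners: the methylene carbon of the allyl group, C5 through a double bond, and O6 through a single bond. O6 carries the formal negative charge. C5 is a methylene end, bearing two hydrogens. The double bond of the allyl group has no labelled atom and is the same on both sides of the arrow.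

The other molecule is acrylamide, and its double bond is C2-C3. C2 is the inner alkene carbon, bearing one hydrogen and the primary amide group, attached through the carbonyl carbon. C3 is the outer alkene carbon, a methylene end with two hydrogens. The pairing as drawn puts the nitrone carbon C5 on the amide-bearing C2 and the nitrone oxygen O6 on the unsubstituted C3.

C5-N8 drops to a single bond, and C2-C3 drops to a single bond. At the saddle point, the reacting atoms form a ring of five atoms, and the arrangement is exo, with the amide carbonyl group s-trans to the C2-C3 double bond.

New in the product is a five-membered isoxazolidine ring, with no formal charges left on N8 or O6. N8 keeps the allyl group, and C2 is now a stereocentre bearing the amide group, drawn as a single enantiomer.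

On geometries from B3LYP-D3(BJ)/def2-SVP throughout: electronic energies in the gas phase, with barriers from the separated molecules. At B3LYP-D3(BJ)/def2-SVP this step's barrier is 4.2 kcal/mol, at B3LYP-D3(BJ)/def2-TZVP 8.5 kcal/mol: a move by +4.3 kcal/mol. Its class, 299 steps computed alike, has a median of +5.5 kcal/mol for that change, with eight of ten from +4.3 kcal/mol to +6.6 kcal/mol: this step lies at the lower edge of that span. In eight of ten or more of these steps the class's median, added to the barrier at B3LYP-D3(BJ)/def2-SVP, gave the barrier at B3LYP-D3(BJ)/def2-TZVP to within 1.2 kcal/mol: on a next step of the class computed alike allow for that much. Tried on this step: 9.7 kcal/mol expected, 8.5 kcal/mol found at B3LYP-D3(BJ)/def2-TZVP: off by 1.2 kcal/mol, inside the allowance.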